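`Fc1cccc(/[CH:9]=[CH:3]/[CH2:2][B:5](F)F)c1`

I start with what the drawing gives me. Boron B5 carries two fluorines and sits on the methylene carbon C2. C2 is joined to C3, C3 is double-bonded to C9, and C9 carries a benzene ring with a fluorine meta to that link. The step as drawn is `Fc1cccc(/[CH:9]=[CH:3]/[CH2:2][B:5](F)F)c1>>Fc1cccc([C@@H:9]([B:5](F)F)[CH:3]=[CH2:2])c1`. On the right, B5 sits on C9, beside the ring, and C2 is a terminal methylene. So B5-C9 forms and B5-C2 breaks. C3-C9 drops to a single bond, and C2-C3 rises to a double bond.

As drawn, from left to right, this step is a 1,3-borotropic shift of an allylboron compound.

I have one saddle point to place. How high is it? What happens to that height when I change the kind of energy, then the level, then the medium?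

I fix my convention here: unless something else is named, an energy here is an electronic energy at ωB97M-V/def2-TZVP on geometries from B3LYP-D3(BJ)/def2-SVP in the gas phase, and a barrier is counted from the reactant at its lowest located minimum. The calculation finds a barrier of 32.0 kcal/mol at ωB97M-V/def2-TZVP//B3LYP-D3(BJ)/def2-SVP in the gas phase, in electronic energy, above the reactant at its lowest located minimum.

Now I walk through the kinds of energy, one at a time. With zero-point energy in, I write down a barrier of 31.4 kcal/mol at ωB97M-V/def2-TZVP//B3LYP-D3(BJ)/def2-SVP in the gas phase, in electronic energy with zero-point energy, above the reactant at its lowest located minimum. Enthalpy comes next, with a barrier of 30.7 kcal/mol at ωB97M-V/def2-TZVP//B3LYP-D3(BJ)/def2-SVP in the gas phase, in enthalpy, above the reactant at its lowest located minimum. Free energy is my next stop, and I take a barrier of 33.8 kcal/mol at ωB97M-V/def2-TZVP//B3LYP-D3(BJ)/def2-SVP in the gas phase, in free energy (harmonic, 1 atm), above the reactant at its lowest located minimum. In the treatment of low modes after Grimme, each vibration's entropy lies between that of a harmonic oscillator and that of a free rotor, the softer vibrations standing closer to the rotor, while zero-point energy and enthalpy stay harmonic. With that treatment I arrive at a barrier of 32.8 kcal/mol at ωB97M-V/def2-TZVP//B3LYP-D3(BJ)/def2-SVP in the gas phase, in free energy (low modes after Grimme, 1 atm), above the reactant at its lowest located minimum. Now the standard state. The harmonic free energy gives a barrier of 33.8 kcal/mol at ωB97M-V/def2-TZVP//B3LYP-D3(BJ)/def2-SVP in the gas phase, in free energy (harmonic, 1 M), above the reactant at its lowest located minimum. With low modes after Grimme I note a barrier of 32.8 kcal/mol at ωB97M-V/def2-TZVP//B3LYP-D3(BJ)/def2-SVP in the gas phase, in free energy (low modes after Grimme, 1 M), above the reactant at its lowest located minimum.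

Next I keep the geometries and swap the level. One set of structures, the saddle point and the minima on both sides as optimised at B3LYP-D3(BJ)/def2-SVP, gives a barrier in electronic energy above the reactant at its lowest located minimum in the gas phase of 32.8 kcal/mol at B3LYP-D3(BJ)/def2-SVP, 35.8 kcal/mol at B3LYP-D3(BJ)/def2-TZVP, 30.4 kcal/mol at PBE0-D3(BJ)/def2-TZVP, 33.0 kcal/mol at ωB97X-D/def2-TZVP and 32.0 kcal/mol at ωB97M-V/def2-TZVP. Now each shift against the level of the geometry, one by one. Going from B3LYP-D3(BJ)/def2-SVP to B3LYP-D3(BJ)/def2-TZVP//B3LYP-D3(BJ)/def2-SVP, in electronic energy in the gas phase, raises the barrier, counted from the reactant at its lowest located minimum, by 3.0 kcal/mol. Then going from B3LYP-D3(BJ)/def2-SVP to PBE0-D3(BJ)/def2-TZVP//B3LYP-D3(BJ)/def2-SVP, in electronic energy in the gas phase, lowers the barrier, counted from the reactant at its lowest located minimum, by 2.4 kcal/mol. Then going from B3LYP-D3(BJ)/def2-SVP to ωB97X-D/def2-TZVP//B3LYP-D3(BJ)/def2-SVP, in electronic energy in the gas phase, moves the barrier, counted from the reactant at its lowest located minimum, by 0.2 kcal/mol, which counts as about the same.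

Last comes the medium. The barrier, counted from the reactant at its lowest located minimum, falls by 1.6 kcal/mol on the way from the gas phase into a conductor-like polarizable continuum model of acetonitrile, at B3LYP-D3(BJ)/def2-SVP, in electronic energy. With a second model of the same solvent, the barrier, counted from the reactant at its lowest located minimum, falls by 1.3 kcal/mol on the way from the gas phase into the SMD (solvation model based on density) continuum model of acetonitrile, at B3LYP-D3(BJ)/def2-SVP, in electronic energy. The barrier, counted from the reactant at its lowest located minimum, moves by 0.9 kcal/mol, which counts as about the same, on the way from the gas phase into a conductor-like polarizable continuum model of toluene, at B3LYP-D3(BJ)/def2-SVP, in electronic energy. With a second model of this solvent, the barrier, counted from the reactant at its lowest located minimum, moves by 0.5 kcal/mol, which counts as about the same, on the way from the gas phase into the SMD (solvation model based on density) continuum model of toluene, at B3LYP-D3(BJ)/def2-SVP, in electronic energy.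

Where does the step lead? The step has a 6.5 kcal/mol reaction energy at B3LYP-D3(BJ)/def2-SVP in the gas phase, in electronic energy, between the minima at the two ends of the path. It also has a 5.0 kcal/mol reaction energy at ωB97M-V/def2-TZVP//B3LYP-D3(BJ)/def2-SVP in the gas phase, in electronic energy, between the minima at the two ends of the path.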